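Student: For `FC(F)(F)/[CH:4]=[CH:5]/[CH:6]=[CH:3]/CCC/[CH:8]=[CH:1]/F>>FC(F)(F)[C@@H:4]1[C@H:1](F)[C@H:8]2CCC[C@@H:3]2[CH:6]=[CH:5]1`, how high is the barrier, and how much does that number depend on the level of theory?

Tutor: Start with the bonds that have to be made. C3-C8 forms and C4-C1 forms, and these are the two new bonds of the step. Nothing is broken outright, and the remaining changes sit in the π system of the reactant. C5-C4 drops to a single bond. C3-C6 drops to a single bond. C8-C1 drops to a single bond. C6-C5 rises to a double bond.

Now read along the chain of the reactant. C4 carries the trifluoromethyl group, and the atoms C4, C5, C6 and C3 make a run of alternating double and single bonds. A tether of three methylene groups joins C3 to C8. C8 and C1 share a double bond, and C1 carries the fluorine. One molecule therefore closes two rings in the product as drawn: a six-membered ring of C4, C1, C8, C3, C6 and C5, and a five-membered ring of C3, C8 and the three methylene carbons.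

The step drawn here, read from left to right, is an intramolecular Diels-Alder reaction.

The saddle point and the minima on both sides were optimised at B3LYP-D3(BJ)/def2-SVP in the gas phase, and the saddle point has the trans shape. Every other level here is a single point on those structures.

Three questions are open. How high is the saddle point above the reactant at the level of the geometry? How much energy separates reactant and product there? And what do the same structures give at the other levels?

The setting, unless another is named: electronic energy, B3LYP-D3(BJ)/def2-SVP, the gas phase, with a barrier measured from the reactant at its lowest located minimum.

The climb to the saddle point comes out as a 25.0 kcal/mol barrier above the reactant at its lowest located minimum, in electronic energy at B3LYP-D3(BJ)/def2-SVP in the gas phase. Going on to the product, the calculation gives a reaction energy of -32.2 kcal/mol between the reactant and the product, each at its lowest located minimum, in electronic energy at B3LYP-D3(BJ)/def2-SVP in the gas phase.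

Take a change of basis set next, with B3LYP-D3(BJ)/6-31G(d) as the single point. The saddle point now stands at a 25.3 kcal/mol barrier above the reactant at its lowest located minimum, in electronic energy at B3LYP-D3(BJ)/6-31G(d)//B3LYP-D3(BJ)/def2-SVP in the gas phase. The step from reactant to product comes to a reaction energy of -32.2 kcal/mol between the reactant and the product, each at its lowest located minimum, in electronic energy at B3LYP-D3(BJ)/6-31G(d)//B3LYP-D3(BJ)/def2-SVP in the gas phase. Set against B3LYP-D3(BJ)/def2-SVP, B3LYP-D3(BJ)/6-31G(d)//B3LYP-D3(BJ)/def2-SVP moves the barrier, counted from the reactant at its lowest located minimum, by 0.3 kcal/mol: the two values count as about the same; both barriers are in electronic energy in the gas phase.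

One level remains, ωB97X-D/6-311+G(d,p), with another functional and another basis set than the level of the geometry. On the same structures, the step has a 31.4 kcal/mol barrier above the reactant at its lowest located minimum, in electronic energy at ωB97X-D/6-311+G(d,p)//B3LYP-D3(BJ)/def2-SVP in the gas phase. For the whole step there is a reaction energy of -34.3 kcal/mol between the reactant and the product, each at its lowest located minimum, in electronic energy at ωB97X-D/6-311+G(d,p)//B3LYP-D3(BJ)/def2-SVP in the gas phase. Set against B3LYP-D3(BJ)/def2-SVP, ωB97X-D/6-311+G(d,p)//B3LYP-D3(BJ)/def2-SVP raises the barrier, counted from the reactant at its lowest located minimum, by 6.4 kcal/mol; both barriers are in electronic energy in the gas phase.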